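In `O=CC[C@:6]1([Cl:8])[N:1]=[N:9]1>>O=CC[C:6][Cl:8].[N:1]#[N:9]`, which bonds between the labelled atoms are made and broken, and what do two kinds of calculation give for the barrier of the step? As drawn, from left to right, this step is a loss of dinitrogen from a diazirine to a carbene. C6-N1 and C6-N9 break, and these are the two bonds that are lost in the step. N1-N9 rises from a double to a triple bond. Between atoms that are apart in the reactant, no new bond forms. The reactant `O=CC[C:6]1([Cl:8])[N:1]=[N:9]1` is one neutral molecule built around a three-membered ring of C6, N1 and N9. Inside that ring, N1 and N9 are joined to each other by the double bond, and each is joined to C6 by a single bond. C6 is the one carbon of the ring and carries four single bonds: those to N1 and N9, the one to Cl8, and one to a methylene carbon outside the ring. That methylene carbon leads on to an aldehyde group. C6-Cl8 is drawn as a single bond on both sides of the arrow. The methylene group and the aldehyde group are drawn alike on both sides, and no hydrogen changes its place. Neither side of the arrow carries a formal charge. The one reactant gives two products. N1 and N9 leave as `N#N`, the dinitrogen of the step. The ring is gone in the carbene `O=CC[C:6][Cl:8]`, where C6 now bears just two groups, Cl8 and the methylene carbon. Barriers from the reactant at its lowest located minimum, in electronic energy, in the gas phase, on geometries optimised at B3LYP-D3(BJ)/def2-SVP. This step's barrier is 32.9 kcal/mol at B3LYP-D3(BJ)/def2-SVP and 28.0 kcal/mol at B3LYP-D3(BJ)/def2-TZVP: it moves by -4.9 kcal/mol. The 56 steps of its class computed alike show -4.4 kcal/mol in the median for that change, eight of ten between -5.3 kcal/mol and -3.3 kcal/mol: this step lies inside that span. The barrier at B3LYP-D3(BJ)/def2-SVP with the class's median added came within 1.1 kcal/mol of the barrier at B3LYP-D3(BJ)/def2-TZVP in eight of ten or more of these steps: allow for as much on a next step of the class. For this step the sum is 28.5 kcal/mol and the barrier at B3LYP-D3(BJ)/def2-TZVP 28.0 kcal/mol: 0.5 kcal/mol apart, within the allowance; with nothing added the two barriers lie 4.9 kcal/mol apart; this step is one of the 56 steps counted.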